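`C[C:2]1=[C:6](c2cccc(F)c2)[C@@H:7]2CC[C@H:5]1[C:8]2=[O:1]>>C[C:2]1=[CH:5]CC[CH:7]=[C:6]1c1cccc(F)c1.[C-:8]#[O+:1]`

`C[C:2]1=[C:6](c2ccco2)[C@H:7]2CC[C@@H:5]1[C:8]2=[O:1]>>C[C:2]1=[CH:5]CC[CH:7]=[C:6]1c1ccco1.[C-:8]#[O+:1]`

The two reactions shown share their class: either one, taken from left to right as drawn, is a cheletropic loss of carbon monoxide from a cyclic ketone to a diene.

The 3-fluorophenyl member and the 2-furyl member share one skeleton on the left-hand side: a six-membered carbon ring spanned by a one-carbon carbonyl bridge. On the right-hand side, each has a six-membered carbon ring and a separate molecule of carbon monoxide. The bridge carbon is C8, bonded to the ring atoms C5 and C7 and doubly bonded to O1. On the left-hand side, the ring holds the double bond C6-C2, with a methyl group on C2; C2 is bonded to C5, C6 is bonded to C7, and two methylene groups link C5 to C7. On the right-hand side, C8 and O1 make up the carbon monoxide, and C5, C2, C6 and C7 form the diene within the ring. C7-C8 and C5-C8 break. C2-C5 rises to a double bond, C7-C6 rises to a double bond, and C6-C2 drops to a single bond. C8-O1, a double bond on the left-hand side, is drawn as a triple bond on the right-hand side. The one group changed is the substituent on C6: a 3-fluorophenyl ring in the 3-fluorophenyl member, a 2-furyl ring in the 2-furyl member. On both sides of each reaction, this group sits on C6, an atom whose bonds change, and next to C7 and C2.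

A reaction energy is, for both members, the difference between the separate, relaxed molecules of the two sides, left-hand side subtracted from right-hand side; a difference of 1.0 kcal/mol or less is too close to call; above that, the lower reaction energy is the more negative or less positive one; the reaction energies compared come from the single level B3LYP-D3(BJ)/def2-SVP, for the gas phase; the four numbers rest on the structures optimised at B3LYP-D3(BJ)/def2-SVP, on which the harmonic frequencies are computed at the same level; free energy is meant at 298.15 K, with each molecule as an ideal gas at 1 atm; where one molecule becomes two, vibration is traded for the free motion of a further molecule, and the entropy so gained puts the reaction energy in free energy below the electronic one.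

For the reaction energy in electronic energy the calculation returns 14.1 kcal/mol for the 3-fluorophenyl member and 15.8 kcal/mol for the 2-furyl member, so that the 3-fluorophenyl member lies 1.7 kcal/mol lower.

The 3-fluorophenyl member has a reaction energy of -1.0 kcal/mol in free energy, the 2-furyl member one of 1.1 kcal/mol: a difference of 2.1 kcal/mol, and the 3-fluorophenyl member lies lower.

Subtracting the 3-fluorophenyl member's reaction energy from the 2-furyl member's gives the energy of a formal exchange: the 2-furyl member's reaction forwards, the 3-fluorophenyl member's backwards.

Between electronic energy and free energy the shifts in reaction energy are -15.1 kcal/mol for the 3-fluorophenyl member, -14.7 kcal/mol for the 2-furyl member: the difference goes from +1.7 kcal/mol to +2.1 kcal/mol, a change of 0.4 kcal/mol.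

From 264 reactions of this class 320 pairs were formed and counted: a pair's difference changes by a median of 0.3 kcal/mol, against 14.8 kcal/mol for a reaction energy alone, both as sizes; in eight pairs out of ten the change is 0.7 kcal/mol or less; ranking is possible in electronic energy for 192 pairs: in free energy the ranking comes out the same in 163, opposite in none, too close to call in 29; this pair is part of that count.

On a further pair from this class, take the difference as it stands in electronic energy and use that value in free energy: eight pairs out of ten stay within 0.7 kcal/mol; the lower member stays the lower in 163 of 192 pairs that can be ranked; one reaction energy alone shifts by 14.8 kcal/mol in the median, at least double the 0.3 kcal/mol of a difference; the counts compare one setting with the other and give no verdict on the harmonic treatment.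

This pair's own difference changes by 0.4 kcal/mol between the two settings, within the rule's 0.7 kcal/mol; the ranking is the same both times: the 3-fluorophenyl member lies lower in electronic energy and in free energy.

How often such an estimate holds was counted on some computed cases of the class; for further cases it may hold less often.

B3LYP-D3(BJ)/def2-SVP puts the electronic reaction energies too high: on the same geometries ωB97M-V/def2-TZVP gives +10.1 kcal/mol for the 3-fluorophenyl member and +11.2 kcal/mol for the 2-furyl member. In free energy that makes -3.5 kcal/mol for the 2-furyl member, which is downhill, not uphill.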